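Which bonds have to be made and broken in `CC(=O)[N-:6][N+:7](C)=[CH2:5].Br[C:1]#[CH:4]>>CC(=O)[N:6]1[N:7](C)[CH2:5][CH:4]=[C:1]1Br`, and how high is the barrier?

The step drawn here, read from left to right, is a 1,3-dipolar cycloaddition of an azomethine imine to an alkyne. Two bonds have to be made: C5-C4 and N6-C1. The drawn structures show no bond that breaks outright. Two multiple bonds each give up one order: C5-N7 drops to a single bond, and C4-C1, a triple bond in the alkyne, is a double bond in the product.

Let us take the two molecules one at a time. In the azomethine imine on the left, the three reacting atoms in a row are C5, N7 and N6. C5 is a methylene end with two hydrogens, double-bonded to N7. N7 carries the formal positive charge and a methyl group, and it is singly bonded to N6. N6 carries the formal negative charge and an acetyl group, and none of that group's bonds changes.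

The molecule on the right is bromoacetylene. Its two reacting atoms are the ends of the triple bond: C1 bears the bromine and C4 bears a hydrogen.

The labels tell us how the ends pair up. The methylene carbon C5 bonds to the hydrogen-bearing C4, and the acetyl-bearing N6 bonds to the bromine-bearing C1. The bromine, the methyl group and the acetyl group all stay on their atoms, and the two nitrogens stay bonded to each other.

The product has a new five-membered ring made of N6, N7, C5, C4 and C1. Both nitrogens are neutral in it, and C1 bears the bromine at one end of the ring's double bond.

On geometries from B3LYP-D3(BJ)/def2-SVP throughout: electronic energies in the gas phase, with barriers from the separated molecules. At B3LYP-D3(BJ)/def2-SVP this step's barrier is 8.1 kcal/mol, at ωB97M-V/def2-TZVP 13.4 kcal/mol: a move by +5.3 kcal/mol. In its class, 53 steps computed alike, the same change comes to +4.9 kcal/mol in the median and to between +4.2 kcal/mol and +6.0 kcal/mol in eight of ten: this step lies inside that span. In eight of ten or more of these steps the class's median, added to the barrier at B3LYP-D3(BJ)/def2-SVP, gave the barrier at ωB97M-V/def2-TZVP to within 1.1 kcal/mol: on a next step of the class computed alike allow for that much. For this step the sum is 13.0 kcal/mol and the barrier at ωB97M-V/def2-TZVP 13.4 kcal/mol: 0.4 kcal/mol apart, within the allowance; without the median added the miss is 5.3 kcal/mol; this step is itself among the 53 steps counted.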